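Take the drawing: `C1CC([N+:5]#[C-:3])C1.CO[c:4]1[n:11][n:1][c:10](OC)[n:8][n:7]1>>CO[C@@:4]12[C:3](=[N:5]C3CCC3)[C@@:10](OC)([N:1]=[N:11]1)[N:8]=[N:7]2`. A methoxy group sits on each of the ring carbons C4 and C10, and a cyclobutyl ring sits on N5, right next to the isocyanide carbon C3. The step drawn here, read from left to right, is a [4+1] cycloaddition of an isocyanide to a 1,2,4,5-tetrazine. Two bonds form, C3-C4 and C3-C10, and C3 ends up as a one-atom bridge across the old ring. C3-N5 is a double bond in the product. C4-N7, C4-N11, C10-N1 and N8-C10 each drop to a single bond, while N1-N11 and N7-N8 each rise to a double bond.

From the structures one would expect the tetrazine to be a very electron-poor ring and C3 to attack one of its carbons as a nucleophile. The forecaster reasoned that the methoxy groups on C4 and C10 would feed electron density into the ring and blunt that attack. The forecaster thought that these groups would also get in the way where the new bonds form, which should push the barrier up. The cyclobutyl group on N5 should give C3 a small help as a nucleophile.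

The forecaster reasoned that the two new carbon-carbon bonds and the new carbon-nitrogen double bond would count in favour of the step. The cost should lie in the ring's lost delocalisation, in ring carbon-nitrogen double bonds going single and in the bicyclic frame with its two quaternary bridgeheads. The methoxy groups should also lose their conjugation with the ring. The forecaster concluded that the step would run downhill.

From here on, energies are given in electronic energy at ωB97M-V/def2-TZVP//B3LYP-D3(BJ)/def2-SVP in the gas phase and a barrier is counted from the separated molecules, unless something else is named. The calculation gives a 21.0 kcal/mol barrier in electronic energy above the separated molecules at ωB97M-V/def2-TZVP//B3LYP-D3(BJ)/def2-SVP in the gas phase. The blind forecast of 22.0 kcal/mol for the barrier in electronic energy above the separated molecules at ωB97M-V/def2-TZVP//B3LYP-D3(BJ)/def2-SVP in the gas phase came out 1.0 kcal/mol too high, which counts as a hit.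

The two partners can also start from a complex. Starting there, the same saddle point carries a 28.2 kcal/mol barrier in electronic energy above the complex of the two partners at ωB97M-V/def2-TZVP//B3LYP-D3(BJ)/def2-SVP in the gas phase. Counted from the complex of the two partners the barrier in electronic energy at B3LYP-D3(BJ)/def2-SVP in the gas phase is 10.4 kcal/mol higher than counted from the separated molecules. The depth of the complex is no sharp number here: in a double-zeta basis close partners borrow each other's basis functions, and that lowers both the complex and the transition state by a few kcal/mol against the separated molecules.

Now keep the structures and change the method. Level after level on the same structures (the saddle point and the minima on both sides, from B3LYP-D3(BJ)/def2-SVP), the barrier in electronic energy above the separated molecules in the gas phase reads 17.1 kcal/mol at B3LYP-D3(BJ)/def2-SVP, 11.2 kcal/mol at PBE0-D3(BJ)/def2-SVP, 14.3 kcal/mol at PBE0-D3(BJ)/def2-TZVP, 19.9 kcal/mol at ωB97X-D/6-311+G(d,p) and 21.0 kcal/mol at ωB97M-V/def2-TZVP. Each shift is read against the method used for the geometries. From B3LYP-D3(BJ)/def2-SVP to PBE0-D3(BJ)/def2-SVP//B3LYP-D3(BJ)/def2-SVP the barrier, counted from the separated molecules, falls by 5.9 kcal/mol; both barriers are in electronic energy in the gas phase. Next, from B3LYP-D3(BJ)/def2-SVP to PBE0-D3(BJ)/def2-TZVP//B3LYP-D3(BJ)/def2-SVP the barrier, counted from the separated molecules, falls by 2.8 kcal/mol; both barriers are in electronic energy in the gas phase. Finally, from B3LYP-D3(BJ)/def2-SVP to ωB97X-D/6-311+G(d,p)//B3LYP-D3(BJ)/def2-SVP the barrier, counted from the separated molecules, rises by 2.8 kcal/mol; both barriers are in electronic energy in the gas phase.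

Where does the step lead? The path ends with a 12.2 kcal/mol reaction energy in electronic energy between the minima at the two ends of the path at ωB97M-V/def2-TZVP//B3LYP-D3(BJ)/def2-SVP in the gas phase. The same two minima give a 16.4 kcal/mol reaction energy in electronic energy between the minima at the two ends of the path at B3LYP-D3(BJ)/def2-SVP in the gas phase. The separate molecules come to a 4.0 kcal/mol reaction energy in electronic energy between the separate, relaxed molecules of the two sides at ωB97M-V/def2-TZVP//B3LYP-D3(BJ)/def2-SVP in the gas phase. The blind forecast of -12.0 kcal/mol for the reaction energy in electronic energy between the separate, relaxed molecules of the two sides at ωB97M-V/def2-TZVP//B3LYP-D3(BJ)/def2-SVP in the gas phase came out 16.0 kcal/mol too low.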